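`[cH:2]1[cH:11][n:1][n:3][cH:5][n:6]1.CC(C)[C:10](C)=[CH2:7]>>CC(C)[C@:10]1(C)[C@H:11]2[CH:2]=[N:6][C@H:5]([N:3]=[N:1]2)[CH2:7]1`

`[cH:2]1[cH:11][n:1][n:3][cH:5][n:6]1.C[C:10](C=O)=[CH2:7]>>C[C@@:10]1(C=O)[C@H:11]2[CH:2]=[N:6][C@H:5]([N:3]=[N:1]2)[CH2:7]1`

Taken from left to right as drawn, each of the two reactions is a Diels-Alder reaction of an azine with an alkene or allene.

The single change between the two reactions is the group on C10: an isopropyl group in the isopropyl member, a formyl group in the formyl member. The left-hand side of each member holds two molecules: the six-membered ring of C2, C11, N1, N3, C5 and N6, identical in both members, and an alkene with the double bond C10-C7, in which C7 is a methylene end and C10 carries a methyl group and the changed group. The right-hand side of each member holds one bicyclic molecule. Two bonds form, C11-C10 and C5-C7, and no pair of bonded atoms on the left-hand side is parted on the right-hand side. C10-C7 drops to a single bond, as do C2-C11, C11-N1, N3-C5 and C5-N6, while N1-N3 and C2-N6 each rise to a double bond. Three bridges now join C11 and C5: C10 and C7, N1 and N3, C2 and N6. The changed group sits directly on C10, an atom whose bonds change: on the left-hand side at the alkene's double bond, on the right-hand side on a ring carbon bonded to C11 and C7.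

For both members the reaction energy is taken between the separate, relaxed molecules of the two sides, right-hand side less left-hand side; gas phase and electronic energy are common to the four reaction energies; lower means further towards the negative; at 1.0 kcal/mol or less apart, two reaction energies are too close to call; at neither level is a structure relaxed again: reactants and products stand as optimised at B3LYP-D3(BJ)/def2-SVP.

The isopropyl member's reaction energy at M06-2X/def2-TZVP amounts to -14.7 kcal/mol, the formyl member's to -11.1 kcal/mol: a difference of 3.6 kcal/mol, and the isopropyl member lies lower.

Taken at ωB97M-V/def2-TZVP, the reaction energy is -17.5 kcal/mol in the isopropyl member's case and -14.0 kcal/mol in the formyl member's: the isopropyl member is lower in reaction energy by 3.5 kcal/mol.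

The formyl member's reaction energy less the isopropyl member's equals the energy of an exchange on paper, in which the formyl member's reaction runs forwards and the isopropyl member's backwards.

The shifts from M06-2X/def2-TZVP to ωB97M-V/def2-TZVP are -2.8 kcal/mol (the isopropyl member) and -2.9 kcal/mol (the formyl member): the difference goes from +3.6 kcal/mol to +3.5 kcal/mol, a change of 0.1 kcal/mol.

From 277 reactions of this class 319 pairs were formed and counted: the median shift of a reaction energy is 2.9 kcal/mol in size, the median change of a difference 0.3 kcal/mol; eight in ten differences change by 0.7 kcal/mol or less; a lower member can be named at M06-2X/def2-TZVP in 234 pairs: at ωB97M-V/def2-TZVP the same member is lower in 206, the other in none, and the call is too close in 28; this pair is one of the pairs counted for the class.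

Given a further pair from this class, take the difference at ωB97M-V/def2-TZVP to be its value at M06-2X/def2-TZVP: within 0.7 kcal/mol of that value eight times out of ten; in 206 of the 234 ranked pairs the lower member stays the same; one reaction energy alone shifts by 2.9 kcal/mol in the median, at least double the 0.3 kcal/mol of a difference; agreement between the two settings is counted; the accuracy of either level is a separate matter.

The rule, applied to this pair, misses by 0.1 kcal/mol, within the 0.7 kcal/mol allowed; at M06-2X/def2-TZVP as at ωB97M-V/def2-TZVP, the lower reaction energy belongs to the isopropyl member.

How often such an estimate holds was counted on some computed cases of the class; for further cases it may hold less often.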